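The bond to be made in `COC(OC)[C:4](/[CH:9]=[CH:1]\[CH:7]=[CH2:6])=[CH2:3]>>COC(OC)[C:4]1=[CH:9][CH:1]=[CH:7][CH2:6][CH2:3]1` is C6-C3, and none has to be broken outright. The other changes are shifts along the chain: C4-C3, C1-C9 and C6-C7 each drop to a single bond, and C7-C1 and C9-C4 each rise to a double bond. Read the starting chain the way a synthetic chemist reads any route drawing, end to end: C3 is a methylene end on C4, then come C9, C1 and C7, and C6 is the methylene end at the other side. C4 also holds a carbon with two methoxy groups, and that carbon and its groups look the same on both sides of the drawing. Both methylene ends become ring carbons. The product `COC(OC)[C:4]1=[CH:9][CH:1]=[CH:7][CH2:6][CH2:3]1` has a six-membered ring with two double bonds in it. In that ring, C4 and C9 share one double bond and C1 and C7 the other, with C3 and C6 as the two methylene carbons bonded to each other. The step drawn here, read from left to right, is a 6 pi electrocyclic ring closure.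

For anyone planning this ring, what is open is the height of the climb and where on the path the bonds change. Two conventions apply from here on. Unless something else is named, barriers are counted from the minimum at the reactant end of the path and given in electronic energy, in the gas phase, at B3LYP-D3(BJ)/def2-SVP. Also, by bond order is meant the Wiberg bond order in the IAO basis.

Where does the transition state lie? The transition state is reached at 48% of the stretch of the path in which the bonds change. The bond to watch at that point is C6-C3: 48% of the way along the stretch of the path in which the bonds change, the electronic energy at B3LYP-D3(BJ)/def2-SVP in the gas phase lies 19.3 kcal/mol above the minimum at the reactant end of the path; C6-C3 measures 2.26 Å (bond order 0.43).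

How high is the barrier? The calculation gives a 19.3 kcal/mol barrier in electronic energy above the minimum at the reactant end of the path at B3LYP-D3(BJ)/def2-SVP in the gas phase. Beside it stands a 22.4 kcal/mol barrier in electronic energy above the minimum at the reactant end of the path at ωB97M-V/def2-TZVP//B3LYP-D3(BJ)/def2-SVP in the gas phase.

How far has the bond change come at the transition state? Judged by how far the bond change has come at the transition state, 41% (under 40% early, over 60% late), the transition state is central; the per cent of the stretch says where it lies on the way, which is another measure.

Where on the stretch has the new bond C6-C3 made half of its change? C6-C3 has made half of its change by 53% of the stretch of the path in which the bonds change. The path has a single stage.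

The next point to read is again at C6-C3, the ring bond: 75% of the way along the stretch of the path in which the bonds change, the electronic energy at B3LYP-D3(BJ)/def2-SVP in the gas phase lies 8.7 kcal/mol above the minimum at the reactant end of the path; C6-C3 measures 1.93 Å (bond order 0.82). The path goes on beyond the point at 75% of that stretch: the energy there is still 34.0 kcal/mol above the minimum at the product end of the path. The step as drawn has a reaction energy that comes to -25.3 kcal/mol in electronic energy between the minima at the two ends of the path at B3LYP-D3(BJ)/def2-SVP in the gas phase.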